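Which bonds change when formic acid meets the imine of acetone, and what do the reacting atoms bear in the product? In `O[CH:2]=[O:7]` the carbon C2 carries a hydrogen and a hydroxyl group, and a double bond joins it to the carbonyl oxygen O7. In `C[C:5](C)=[NH:8]` the carbon C5 carries two methyl groups, and a double bond joins it to N8, which carries one hydrogen. The reaction as drawn is `O[CH:2]=[O:7].C[C:5](C)=[NH:8]>>C[C:5]1(C)[O:7][CH:2](O)[NH:8]1`. A carbon-nitrogen bond forms, a carbon-oxygen bond forms, a carbon-nitrogen double bond becomes a single bond and a carbon-oxygen double bond becomes a single bond: this step and the other members of its class, steps that start from two molecules, taken from a public data set and computed anew, share this pattern of bonds. The sorting looks at the changing bonds and at which of them share an atom, at nothing beyond in the molecules; the members hold up to 9 non-hydrogen atoms. Each molecule brings one double bond to the step. The imine nitrogen N8 attaches to the acid carbon C2, and the new bond N8-C2 forms. The carbonyl oxygen O7 attaches to the imine carbon C5, and the new bond C5-O7 forms. In the same step, C2-O7 drops to a single bond and C5-N8 drops to a single bond. At the saddle point the reacting atoms N8, C2, O7 and C5 form a ring of four atoms. What is new in the product `C[C:5]1(C)[O:7][CH:2](O)[NH:8]1` is a closed ring: C2 now bears a hydrogen, the hydroxyl group, O7 and N8, while C5 bears two methyl groups, O7 and N8. The two barriers told here count from the separated molecules; in this class two molecules meet at the saddle point; all at B3LYP-D3(BJ)/def2-SVP in the gas phase, the geometries and harmonic frequencies too. At absolute zero the vibrations still hold energy, the zero-point energy; its change up to the saddle point corrects the electronic barrier. This step has an electronic barrier of 45.1 kcal/mol; with zero-point energy it stands at 46.2 kcal/mol: a correction of +1.1 kcal/mol. Over 46 counted steps of the class: a median correction of +1.6 kcal/mol, +0.9 kcal/mol to +2.3 kcal/mol for four in five; this step's correction lies inside that range. A margin of 0.7 kcal/mol around the electronic barrier plus 1.6 kcal/mol took in at least four in five of these steps: keep it for a further step. 45.1 kcal/mol plus 1.6 kcal/mol makes 46.7 kcal/mol; computed: 46.2 kcal/mol; the gap, 0.5 kcal/mol, lies inside the margin.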